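The first reaction is `C[CH:9]([NH:12][CH:13]=[O:1])[CH3:5]>>C[CH:9]=[CH2:5].[H]/[N:12]=[CH:13]/[OH:1]`. The second reaction is `O=[C:8]1[CH2:2][CH2:11][CH2:14]1>>[CH2:14]=[CH2:11].O=[C:8]=[CH2:2]`. Which barrier stands higher, that of the formamide with an isopropyl group on nitrogen as it splits into propene and formimidic acid or that of cyclobutanone as it splits into ethene and ketene, and what gap separates the two in electronic energy and in free energy?

The formamide `C[CH:9]([CH3:5])[NH:12][CH:13]=[O:1]` holds the formyl carbon C13, which carries one hydrogen and a double bond to O1 and is joined to N12. N12 bears a hydrogen of its own and links the formyl group to C9, the central carbon of an isopropyl group. C9 carries a hydrogen and two methyl groups; C5 is the carbon of one of them, and H5 is a hydrogen on C5. The C5-H5 bond breaks and the O1-H5 bond forms, which carries H5 from the methyl carbon over to the carbonyl oxygen. The C9-N12 bond breaks as well, and the three-carbon unit parts from the nitrogen. C5-C9 rises to a double bond, and the three carbons leave as propene. N12-C13 rises to a double bond and C13-O1 drops to a single bond, and the remaining atoms end as formimidic acid, with a hydroxyl group on C13 and a hydrogen on N12. At the transition state the reacting atoms O1, H5, C5, C9, N12 and C13 form a ring of six atoms. New at the end are a carbon-carbon double bond, a carbon-nitrogen double bond and a hydroxyl group, and the carbonyl group of the formamide is gone.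

Cyclobutanone `O=[C:8]1[CH2:2][CH2:11][CH2:14]1` is a ketone with a ring of four carbon atoms. The carbonyl carbon C8 is bonded to C2 and C14, and C11 is bonded to C2 and C14 as well. All hydrogens of the molecule sit on the methylene carbons C2, C11 and C14. The C8-C14 bond breaks and the C2-C11 bond breaks, and these two stand on opposite sides of the ring. No bond forms in this reaction as drawn. C8-C2 rises to a double bond, and C11-C14 rises to a double bond. At the transition state the reacting atoms C8, C2, C11 and C14 form a ring of four atoms. Ketene leaves with C8, C2 and the oxygen, which keeps its double bond to C8, and ethene leaves with C11 and C14. New at the end are two carbon-carbon double bonds, and the ring is gone.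

Both starting materials hold a carbonyl group, and both reactions release an alkene and break two bonds as drawn. The formamide is an open chain with nitrogen among its heavy atoms, whereas cyclobutanone is a ring of carbon atoms with a single oxygen outside it. For this pair, in the first reaction a hydrogen is among the atoms whose bonds form or break, in the second reaction none is; both start from one molecule and end as more than one; the two are paired because their electronic barriers lie within 5.0 kcal/mol, their heavy atoms within three, they share no molecule and are not of one class. In the formamide the hydrogens sit on the methyl groups, on C9, on N12 and on C13. O1 ends bearing the former H5. The carbonyl oxygen of cyclobutanone keeps its double bond and ends in ketene.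

All barriers here stand at ωB97M-V/def2-TZVP on geometries from B3LYP-D3(BJ)/def2-SVP in the gas phase; each barrier is counted from the minimum at the reactant end of the path. A frequency calculation at B3LYP-D3(BJ)/def2-SVP gives the zero-point and thermal terms; the temperature is 298.15 K. The barrier of the first reaction, kind by kind, in kcal/mol: 60.9 (electronic energy), 56.3 (with zero-point energy), 56.1 (enthalpy), 56.4 (free energy, harmonic, 1 atm), 56.4 (free energy, low modes after Grimme, 1 M). The second reaction's barrier in kcal/mol: electronic energy 57.0; with zero-point energy 54.7; enthalpy 54.9; free energy (harmonic, 1 atm) 55.2; free energy (low modes after Grimme, 1 M) 54.8. Moving the standard state from 1 atm to 1 M leaves both free-energy barriers as they are: in each reaction one species goes in and one saddle point comes out. The low modes' treatment after Grimme moves the first reaction's barrier by 0.0 and the second's by -0.4 kcal/mol in the last step, apart from the standard state.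

The first reaction's barrier is the higher in both: by 3.9 kcal/mol in electronic energy and by 1.6 kcal/mol in free energy (low modes after Grimme, 1 M), a gap narrower by 2.3 kcal/mol. Zero-point energy changes the first reaction's barrier less the second's by -2.3, the step to enthalpy by -0.4, the step to free energy by 0.0 and the last step by +0.4 kcal/mol; a plus raises the first reaction's barrier against the second's. No other step moves the gap as far as zero-point energy does; that step leads in 81 of every 100 pairs of this kind (a hydrogen at the changing bonds in one reaction alone; both from one molecule to more than one) chosen as this one is, computed alike, in which one step leads at all. Zero-point energy shifts the first reaction's barrier by -4.6 and the second reaction's by -2.3 kcal/mol; the lower of the two steps is the first reaction's. The C5-H5 bond sits on a methyl group of the formamide's isopropyl group, on the carbon next to C9. The drawings show nine bonds to hydrogen at the start of the first reaction and six at the start of the second. The first reaction has nine modes above 2,500 cm-1 in the reactant and eight at the saddle point; the second has six and six; in both the first count equals the number of bonds to hydrogen atoms; in the first reaction one bond to hydrogen breaks, C5-H5, and one such mode is missing at the saddle point; in the second reaction none breaks and none is missing. The modes above 2,500 cm-1 move the first reaction's barrier by -4.2 and the second's by +1.0 kcal/mol: the first reaction's part is the lower; all other modes together move the first's by -0.4 and the second's by -3.3 kcal/mol. The zero-point step is the lower where a hydrogen is among the atoms whose bonds form or break, as in 82 of 100 pairs of this kind; here every pair of the kind is counted, whichever step leads, and only the two zero-point steps are compared. The modes above 2,500 cm-1 are the stretches of the bonds to hydrogen; in the first reaction the hydrogen whose bond breaks has no such stretch at the saddle point, and that stretch's zero-point energy comes off the barrier; the modes above 2,500 cm-1 put 5.2 kcal/mol between the two zero-point steps, and all other modes together close 2.9 kcal/mol of that gap again.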